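Start with what has to be made and broken in `CCC(=O)/[CH:7]=[CH:3]/[CH2:2][O:9][C:4]#[N:6]>>CCC(=O)[C@@H:7]([CH:3]=[CH2:2])[N:6]=[C:4]=[O:9]`: N6-C7 forms and O9-C2 breaks. No other bond appears or vanishes outright. Everything else is a change of bond type among atoms already joined. C3-C7 drops to a single bond and C2-C3 rises to a double bond, so the alkene shifts along the chain by one position. C4-O9 rises to a double bond, and N6-C4, a triple bond as drawn in the reactant, is a double bond in the product.

Read the reactant along the chain from the ketone. The carbonyl carbon holds an ethyl group on one side and C7 on the other, C7 is double-bonded to C3, C3 is joined to the methylene carbon C2, and C2 carries O9. That oxygen is joined to the cyano carbon C4, with N6 at the end of the group. So the reactant is an allylic cyanate with a ketone on the alkene, and the alkene is drawn trans.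

In the product the same atoms are connected differently. O9 keeps C4 and lets go of C2, while N6 keeps C4 and takes on C7. N6, C4 and O9 now make up an isocyanate group, and C2 is the terminal methylene of a vinyl group, joined by its double bond to C3. C7 bears hydrogen, the ketone carbon, C3 and N6, four different groups, and it is the one stereocentre drawn in the product; the reactant has none. Reactant and product are isomers, and neither carries a formal charge as drawn. At the saddle point the reacting atoms form a ring of six atoms, N6, C7, C3, C2, O9 and C4, and the ketone carbonyl group is s-cis to the reacting C3-C7 double bond.

No structure was relaxed in a solvent: each number there rests on single points at the gas-phase geometries and is set against the gas phase; energies are electronic, at B3LYP-D3(BJ)/def2-SVP, the barrier counted from the minimum at the reactant end of the path; 0.5 kcal/mol or less counts as about the same. For this rearrangement the calculation gives a barrier of 13.6 kcal/mol in the gas phase. In the conductor-like model acetonitrile raises the barrier by 1.2 kcal/mol and toluene raises it by 0.7 kcal/mol. In SMD acetonitrile raises the barrier by 0.7 kcal/mol and toluene raises it by 0.3 kcal/mol: the second counts as about the same as in the gas phase. Which of the two continuum models is used, the conductor-like one or SMD, moves the barrier by no more than 0.5 kcal/mol for either solvent. The charges are IAO charges. As drawn, the labelled atoms are C2, C3 and C7 of the chain and O9, C4 and N6 of the cyanate group; at them N6-C7 forms, O9-C2 breaks, C2-C3 and C4-O9 rise to double bonds, C3-C7 drops to a single bond and N6-C4 goes from a triple to a double bond. Signs aside, the labelled atoms bear 0.23 e more charge at the transition state than at the reactant end of the path. Take 100 steps computed alike whose labelled atoms bear over 0.10 e more charge, signs aside, at the transition state: acetonitrile in the conductor-like model lowers the barrier in 64 of them, leaves it about the same in 20 and raises it in 16; this step is among the 16 with the higher barrier; in SMD acetonitrile raises this step's barrier.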